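`C[Si](C)(C)O[CH2:9][C:6][O:2]C`

A methoxy group sits on C6 through O2, and a trimethylsilyloxy group sits on the neighbouring C9: `C[Si](C)(C)O[CH2:9][C:6][O:2]C>>C[Si](C)(C)O/[CH:9]=[CH:6]\[O:2]C`. The step drawn here, read from left to right, is a 1,2-shift of hydrogen in a singlet carbene.

Which atom is the carbene carbon? It is C6, drawn with two bonds: one to O2 and one to C9. It carries no hydrogen in the reactant. O2 links it to a methyl group, and the whole molecule is neutral, with no formal charge on any atom.

What does the neighbouring carbon carry? C9 has four bonds: to C6, to the oxygen of the trimethylsilyloxy group, to H9 and to a second hydrogen. That oxygen leads on to a silicon atom with three methyl groups. The two hydrogens on C9 are alike as drawn, and the label H9 marks the one that moves.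

Which bonds change? H9-C9 breaks and H9-C6 forms in the same step, so H9 passes between two directly bonded carbons. C9-C6 rises to a double bond. The link between O2 and C6 is drawn single on both sides. The silicon-oxygen bond and all the methyl groups are untouched, and the carbon and oxygen skeleton keeps its connections.

What is new in the product? It has a bond from C6 to H9 and a double bond between C9 and C6. C9 now bears the trimethylsilyloxy group and one hydrogen, and C6 bears the methoxy group and the former H9.

Electronic energies in the gas phase, barriers from the reactant at its lowest located minimum; both levels on geometries from B3LYP-D3(BJ)/def2-SVP. This step's barrier is 14.1 kcal/mol at B3LYP/def2-SVP and 14.5 kcal/mol at B3LYP-D3(BJ)/def2-SVP: it moves by +0.4 kcal/mol. That move has a median of +0.3 kcal/mol in its class (117 steps computed alike) and runs from 0.0 kcal/mol to +1.3 kcal/mol in eight of ten: this step lies inside that span. Between B3LYP/def2-SVP and B3LYP-D3(BJ)/def2-SVP the class's median move is small, +0.3 kcal/mol: on a next step of this class computed alike it is the allowance that counts: 1.0 kcal/mol around the barrier at B3LYP/def2-SVP with the median added, as in eight of ten or more of these steps. On this step itself 14.1 kcal/mol with the median added gives 14.4 kcal/mol, 0.1 kcal/mol from the 14.5 kcal/mol at B3LYP-D3(BJ)/def2-SVP: within that allowance; with nothing added the two barriers lie 0.4 kcal/mol apart; this step is itself among the 117 steps counted.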